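`CC[C@@H:3](C(C)C)[C:5](=O)[N:8]=[N+:1]=[N-:2]`

The carbonyl carbon C5 carries two neighbours besides its oxygen: C3, which bears an ethyl group, an isopropyl group and one hydrogen, and N8, the inner end of the azide chain N8-N1-N2. The step as drawn is `CC[C@@H:3](C(C)C)[C:5](=O)[N:8]=[N+:1]=[N-:2]>>CC[C@@H:3](C(C)C)[N:8]=[C:5]=O.[N:1]#[N:2]`. The step drawn here, read from left to right, is a Curtius rearrangement. Comparing the two sides, C3-N8 forms, C3-C5 breaks and N8-N1 breaks, while C5-N8 rises to a double bond, N1-N2 rises to a triple bond, and N1 and N2 leave as dinitrogen.

From the structures one would expect C3 to be a branched migrating carbon that could stabilize partial positive character in a bridged transition state. The forecaster reasoned that this should shave a little off the barrier. It judged that the acyl azide would gain little from conjugation, and that nothing unusual should hold it back. The forecaster inferred the range of the barrier from the gentle heating that azides of this kind were thought to need. The forecaster expected dinitrogen and the cumulated isocyanate to be more stable than the azide. Loss of dinitrogen should release energy on that account. The forecaster reasoned that the nitrogen lone pair would stabilize the isocyanate further by delocalizing into the cumulene.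

What follows is electronic energy at ωB97M-V/def2-TZVP on geometries from B3LYP-D3(BJ)/def2-SVP in the gas phase wherever nothing else is named, with each barrier counted from the reactant at its lowest located minimum. The passage through the saddle point costs a 25.5 kcal/mol barrier in electronic energy above the reactant at its lowest located minimum at ωB97M-V/def2-TZVP//B3LYP-D3(BJ)/def2-SVP in the gas phase. The blind forecast of 27.0 kcal/mol for the barrier in electronic energy above the reactant at its lowest located minimum at ωB97M-V/def2-TZVP//B3LYP-D3(BJ)/def2-SVP in the gas phase was 1.5 kcal/mol too high, which counts as a hit.

Zero-point energy brings a 22.5 kcal/mol barrier in electronic energy with zero-point energy above the reactant at its lowest located minimum at ωB97M-V/def2-TZVP//B3LYP-D3(BJ)/def2-SVP in the gas phase. The next kind of energy brings a 23.0 kcal/mol barrier in enthalpy above the reactant at its lowest located minimum at ωB97M-V/def2-TZVP//B3LYP-D3(BJ)/def2-SVP in the gas phase. Free energy in its harmonic form comes to a 21.8 kcal/mol barrier in free energy (harmonic, 1 atm) above the reactant at its lowest located minimum at ωB97M-V/def2-TZVP//B3LYP-D3(BJ)/def2-SVP in the gas phase. A separate treatment of the low modes brings a 22.0 kcal/mol barrier in free energy (low modes after Grimme, 1 atm) above the reactant at its lowest located minimum at ωB97M-V/def2-TZVP//B3LYP-D3(BJ)/def2-SVP in the gas phase. The standard state of a free energy for dissolved species is the reference condition of unit molar concentration for each species, in place of a fixed gas pressure. On that footing the harmonic treatment has a 21.8 kcal/mol barrier in free energy (harmonic, 1 M) above the reactant at its lowest located minimum at ωB97M-V/def2-TZVP//B3LYP-D3(BJ)/def2-SVP in the gas phase. The separate treatment of the low modes has a 22.0 kcal/mol barrier in free energy (low modes after Grimme, 1 M) above the reactant at its lowest located minimum at ωB97M-V/def2-TZVP//B3LYP-D3(BJ)/def2-SVP in the gas phase. Going from electronic energy to free energy (low modes after Grimme, 1 M) at B3LYP-D3(BJ)/def2-SVP in the gas phase lowers the barrier, counted from the reactant at its lowest located minimum, by 3.5 kcal/mol.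

The reactant side is one molecule, and the count can also start from the end of the path itself. That zero carries a 25.5 kcal/mol barrier in electronic energy above the minimum at the reactant end of the path at ωB97M-V/def2-TZVP//B3LYP-D3(BJ)/def2-SVP in the gas phase.

The calculation has a -47.4 kcal/mol reaction energy in electronic energy between the minima at the two ends of the path at B3LYP-D3(BJ)/def2-SVP in the gas phase. The step has a -54.9 kcal/mol reaction energy in electronic energy between the minima at the two ends of the path at ωB97M-V/def2-TZVP//B3LYP-D3(BJ)/def2-SVP in the gas phase. The products show a -54.4 kcal/mol reaction energy in electronic energy between the separate, relaxed molecules of the two sides at ωB97M-V/def2-TZVP//B3LYP-D3(BJ)/def2-SVP in the gas phase. The blind forecast of -40.0 kcal/mol for the reaction energy in electronic energy between the separate, relaxed molecules of the two sides at ωB97M-V/def2-TZVP//B3LYP-D3(BJ)/def2-SVP in the gas phase was 14.4 kcal/mol too high.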